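`C[C:5]1=[N+:9]([O-:3])CCC1.C[C:1](C=O)=[CH2:6]>>C[C@:5]12CCC[N:9]1[O:3][C@:1](C)(C=O)[CH2:6]2`

`C[C:5]1=[N+:9]([O-:3])CCC1.C[C:1]([N+](=O)[O-])=[CH2:6]>>C[C@:5]12CCC[N:9]1[O:3][C@:1](C)([N+](=O)[O-])[CH2:6]2`

One class holds both reactions shown: taken from left to right as drawn, either one is a 1,3-dipolar cycloaddition of a nitrone to an alkene.

The formyl member and the nitro member share one molecule on the left-hand side, the five-membered cyclic nitrone `C[C:5]1=[N+:9]([O-:3])CCC1`, in which C5 carries a methyl group and is double-bonded to the positively charged N9, and N9 bears the negatively charged O3. The second molecule on that side is in each case an alkene whose methylene carbon C6 is double-bonded to C1, and C1 also carries a methyl group: `[CH2:6]=[C:1](C)C=O` in the formyl member, `[CH2:6]=[C:1](C)[N+](=O)[O-]` in the nitro member. The right-hand side holds a single molecule, `C[C@:5]12CCC[N:9]1[O:3][C@:1](C)(C=O)[CH2:6]2` in the formyl member and `C[C@:5]12CCC[N:9]1[O:3][C@:1](C)([N+](=O)[O-])[CH2:6]2` in the nitro member. In both members, C5-C6 forms and O3-C1 forms. C5-N9 drops to a single bond, C6-C1 drops to a single bond, and the formal charges on N9 and O3 are gone. The atoms C5, C6, C1, O3 and N9 now make up a new five-membered ring, which shares C5-N9 with the ring of the nitrone. The one group that is changed is the formyl group of the formyl member, which is the nitro group in the nitro member. On each side it is bonded directly to C1, an atom whose bonds change: on the left-hand side C1 is an alkene carbon, and on the right-hand side it is the ring carbon between O3 and C6.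

For both members the reaction energy is taken between the separate, relaxed molecules of the two sides, right-hand side less left-hand side; two reaction energies within 1.0 kcal/mol of each other are too close to call; otherwise the more negative one is named as the lower; structures are not part of the comparison: reactants and products are those optimised at B3LYP-D3(BJ)/def2-SVP for both levels; the reaction energies compared are electronic ones, for the gas phase.

At M06-2X/def2-TZVP the formyl member shows a reaction energy of -23.9 kcal/mol, the nitro member one of -32.3 kcal/mol; the two differ by 8.4 kcal/mol, with the nitro member the lower.

For the reaction energy at ωB97M-V/def2-TZVP the calculation returns -26.5 kcal/mol for the formyl member and -35.2 kcal/mol for the nitro member, so that the nitro member lies 8.7 kcal/mol lower.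

Run the nitro member's reaction forwards and the formyl member's backwards, on paper: the energy of that exchange is the nitro member's reaction energy less the formyl member's.

On going from M06-2X/def2-TZVP to ωB97M-V/def2-TZVP the reaction energy of the formyl member shifts by -2.6 kcal/mol, the one of the nitro member by -2.9 kcal/mol; with its sign, the difference is -8.4 kcal/mol before and -8.7 kcal/mol after the change, 0.3 kcal/mol apart.

The count for this class covers 534 pairs built from 643 reactions: the median sizes are 1.7 kcal/mol for the shift of a reaction energy and 0.3 kcal/mol for the change of a difference; in eight pairs out of ten the change stays at 0.6 kcal/mol or less; of 381 pairs with a lower member at M06-2X/def2-TZVP, that member is still the lower at ωB97M-V/def2-TZVP in 357, the other one in none, and the call is too close in 24; this pair was itself counted for the class.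

On a further pair from this class, carry the difference at M06-2X/def2-TZVP over unchanged; eight times out of ten the difference at ωB97M-V/def2-TZVP lies within 0.6 kcal/mol of that; the lower member stays the lower in 357 of 381 pairs that can be ranked; single reaction energies are shifted at least twice as much, 1.7 kcal/mol against 0.3 kcal/mol in the median; whether either level is right in itself, these counts do not say.

Held against that rule, this pair's difference changes by 0.3 kcal/mol, within the rule's 0.6 kcal/mol; and the nitro member keeps the lower reaction energy from M06-2X/def2-TZVP to ωB97M-V/def2-TZVP.

How often such an estimate holds was counted on some computed cases of the class; for further cases it may hold less often.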